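I start with what is drawn. In `CC[CH:5]=[N+:3]=[N-:4]` the carbon C5 carries an ethyl group and a hydrogen, and it is joined to N3, which is joined to the end nitrogen N4. In `CN(C)[CH:1]=[CH2:6]` the carbon C1 carries the dimethylamino group, and C6 is a plain methylene end. The product `CC[C@@H:5]1[N:3]=[N:4][CH2:6][C@H:1]1N(C)C` is a ring of five atoms. Two new bonds are needed. C5-C1 forms. N4-C6 forms. C1-C6 drops to a single bond, and so does C5-N3.

How high should the climb be? The forecaster reasoned that the amino group pushes electron density onto C6. It reasoned that C6 would then pair well with N4, and that C1 would pair with C5. The forecaster thought this pairing should be among the easier ones of its class. It expected the ethyl group and the amino group to push the barrier up somewhat. For the reaction energy, the forecaster reasoned that two pi bonds are traded for two sigma bonds. It expected a strong release of energy, and it thought that the lost conjugation of the amine would cost only a little.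

Now I need numbers, and a convention for them: what follows is electronic energy at ωB97M-V/def2-TZVP on geometries from B3LYP-D3(BJ)/def2-SVP in the gas phase wherever nothing else is named, with each barrier counted from the separated molecules. For the saddle point I get a barrier of 20.6 kcal/mol in electronic energy above the separated molecules at ωB97M-V/def2-TZVP//B3LYP-D3(BJ)/def2-SVP in the gas phase. The blind forecast of 13.0 kcal/mol for the barrier in electronic energy above the separated molecules at ωB97M-V/def2-TZVP//B3LYP-D3(BJ)/def2-SVP in the gas phase came out 7.6 kcal/mol too low. The product side comes next, with a reaction energy in electronic energy between the separate, relaxed molecules of the two sides at ωB97M-V/def2-TZVP//B3LYP-D3(BJ)/def2-SVP in the gas phase that comes to -35.4 kcal/mol. On that energy, the blind forecast of -38.0 kcal/mol for the reaction energy in electronic energy between the separate, relaxed molecules of the two sides at ωB97M-V/def2-TZVP//B3LYP-D3(BJ)/def2-SVP in the gas phase came out 2.6 kcal/mol too low.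

That was one number for the barrier. I go through the others, one kind of energy at a time. Zero-point energy is the vibrational energy that a molecule keeps even in its lowest state. With it included, the same saddle point has a barrier of 21.8 kcal/mol in electronic energy with zero-point energy above the separated molecules at ωB97M-V/def2-TZVP//B3LYP-D3(BJ)/def2-SVP in the gas phase. The enthalpy step follows: going from electronic energy to enthalpy at B3LYP-D3(BJ)/def2-SVP in the gas phase moves the barrier, counted from the separated molecules, by 0.5 kcal/mol, which counts as about the same. Then free energy: going from electronic energy to free energy (harmonic, 1 atm) at B3LYP-D3(BJ)/def2-SVP in the gas phase raises the barrier, counted from the separated molecules, by 13.9 kcal/mol. That leaves me with a barrier of 34.6 kcal/mol in free energy (harmonic, 1 atm) above the separated molecules at ωB97M-V/def2-TZVP//B3LYP-D3(BJ)/def2-SVP in the gas phase. I change the treatment of the low modes and find a barrier of 35.1 kcal/mol in free energy (low modes after Grimme, 1 atm) above the separated molecules at ωB97M-V/def2-TZVP//B3LYP-D3(BJ)/def2-SVP in the gas phase.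

I turn to the level of theory and leave the geometries alone: keeping the structures of the saddle point and of the minima on both sides as B3LYP-D3(BJ)/def2-SVP gave them, the barrier in electronic energy above the separated molecules in the gas phase is 17.6 kcal/mol at B3LYP-D3(BJ)/def2-SVP, 15.2 kcal/mol at B3LYP-D3(BJ)/6-31G(d), 20.0 kcal/mol at M06-2X/6-311+G(d,p), 18.7 kcal/mol at PBE0-D3(BJ)/def2-TZVP and 20.6 kcal/mol at ωB97M-V/def2-TZVP. Against the geometry's own level, in electronic energy in the gas phase, the change from B3LYP-D3(BJ)/def2-SVP to B3LYP-D3(BJ)/6-31G(d)//B3LYP-D3(BJ)/def2-SVP lowers the barrier, counted from the separated molecules, by 2.4 kcal/mol. Likewise, in electronic energy in the gas phase, the change from B3LYP-D3(BJ)/def2-SVP to M06-2X/6-311+G(d,p)//B3LYP-D3(BJ)/def2-SVP raises the barrier, counted from the separated molecules, by 2.3 kcal/mol. And in electronic energy in the gas phase, the change from B3LYP-D3(BJ)/def2-SVP to PBE0-D3(BJ)/def2-TZVP//B3LYP-D3(BJ)/def2-SVP raises the barrier, counted from the separated molecules, by 1.1 kcal/mol.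

One setting is still open, the standard state, and with it changed the calculation arrives at a barrier of 33.2 kcal/mol in free energy (low modes after Grimme, 1 M) above the separated molecules at ωB97M-V/def2-TZVP//B3LYP-D3(BJ)/def2-SVP in the gas phase.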